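`[Pd+:4]<-1([C@H:1](C(OC)=O)[CH2:5]c2cc(S(=O)(=O)Nc3nccs3)c(F)cc2NCC2CNC2)<-[P:2](C)(CCC[P:6]1(C)C)C`

The bonds to follow are those around H5, in this step:
`[Pd+:4]<-1([C@H:1](C(OC)=O)[CH2:5]c2cc(S(=O)(=O)Nc3nccs3)c(F)cc2NCC2CNC2)<-[P:2](C)(CCC[P:6]1(C)C)C>>[PdH+:4]<-1<-2(<-[CH:1](C(OC)=O)=[CH:5]2c2cc(c(cc2NCC2CNC2)F)S(=O)(Nc2nccs2)=O)<-[P:6](CCC[P:2]1(C)C)(C)C`
As drawn, Pd4-H5 forms, and C5-H5 breaks; C5 joins Pd4 as part of the bound alkene. What happens here is the loss of a beta hydrogen from a cationic palladium alkyl to the metal. In the starting complex Pd4 holds bis(dimethylphosphino)propane, and C1 carries a methyl ester while C5 carries an aryl ring with a fluorine, a sulfonamide bearing a thiazole, and an amino arm ending in an azetidine. The drawing omits it, but at the start H5 and C5 are already held by Pd4, an agostic contact. The complex holds a single positive charge, with no counterion. The origin of the geometries and energies is a neural network potential, OrbMol v2.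

The forecaster was given a note on the starting form, the drawing and the kind of step, and no number. It reasoned that the C5-H5 bond already leaned into the open site on Pd4 and was stretched, leaving only a short slide of H5 to the metal, with no ligand lost, and it judged the barrier small. It took the chelating diphosphine, with its fairly wide bite and strong donation, to make the metal rich enough to accept the hydride, while the cationic charge kept the agostic contact firm. It thought the ester on C1 would strengthen the metal-carbon bond and leave the forming alkene electron-poor, a weaker donor but a willing acceptor of back-donation, while the aryl group and its ortho amino substituent crowded C5 as the alkene turned into the coordination plane. Hydride opposite a phosphorus seemed to it a mutually unfavourable pairing of strong donors, which pushed the product slightly uphill of the start, with conjugation to ester and aryl offsetting part of that cost. It therefore placed the saddle late, on the hydride-alkene side, with Pd4-H5 nearly a full bond.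

The calculation answers each of these points in turn. OrbMol v2 imitates ωB97M-V/def2-TZVPD; a small network taught at this level on like steps corrected its electronic energies. The electronic energies contain no zero-point energy, while a hydrogen moves in this step. The scale is gas-phase electronic energy, from the starting minimum, save where noted. The calculation returns a 6.3 kcal/mol barrier in electronic energy. A single starting conformer stands behind the barrier. On the barrier in electronic energy the forecaster said 5.0 kcal/mol, which is 1.3 kcal/mol too low. The second minimum sits 3.8 kcal/mol above the first in electronic energy; the guess for end minus start in electronic energy, 3.0 kcal/mol, ended up 0.8 kcal/mol too low. The same step carries a barrier that comes to 5.1 kcal/mol in free energy (298 K, one atmosphere, low modes treated after Grimme). The thermal terms come from the potential without the correction. In free energy at 298 K, the end minus the start is 4.0 kcal/mol. One barrier of the step, forward or back, lies near the method's error.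

Distances come next, with H5 first. C5-H5 is 1.18 Å in the starting form and 1.73 Å at the top of the barrier; the guess of 1.55 Å for C5-H5 in the transition state ended up 0.18 Å too short. At the top of the barrier Pd4-H5 is 1.59 Å, in the final form 1.57 Å; for Pd4-H5 in the transition state the forecast was 1.62 Å, 0.03 Å too long. The carbon framework follows. Pd4-C5 moves from 2.34 Å in the starting form to 2.29 Å at the top of the barrier. Pd4-C1 reads 2.16 Å at the top of the barrier, against 2.06 Å in the starting form and 2.27 Å in the final form. In the starting form C1-C5 is 1.50 Å, at the top of the barrier 1.41 Å, in the final form 1.37 Å. The two phosphorus atoms come last. Pd4-P2 is 2.24 Å in the starting form, 2.32 Å at the top of the barrier and 2.37 Å in the final form. Pd4-P6 runs from 2.35 Å through 2.29 Å at the top of the barrier to 2.25 Å. At the start C1 stands across Pd4 from P6, at the end the former H5 from P2; forms with the ligands rearranged were left out. At the end the two groups on the bound alkene stand on opposite sides of the double bond.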